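`COC(=O)CC[C@@H:6]([CH2:2]C)[O:9][C:3](SC)=[S:8]>>COC(=O)CC/[CH:6]=[CH:2]\C.CS[C:3](=[O:9])[SH:8]`

`CS[C:3]([O:9][C@@H:6](CC1OCCO1)[CH2:2]C)=[S:8]>>C/[CH:2]=[CH:6]\CC1OCCO1.CS[C:3](=[O:9])[SH:8]`

Read from left to right, both reactions drawn here are of one class: each is a Chugaev elimination.

The single change between the two structures lies on the methylene attached to C6: the (methoxycarbonyl)methyl member carries there a (methoxycarbonyl)methyl group, a further methylene ending in a methyl ester, and the 1,3-dioxolan-2-yl member a 1,3-dioxolan-2-yl group, a five-membered ring with two oxygens, bonded through the carbon between them. All else in the reactants is common to both. Each molecule is a methyl xanthate of a secondary alcohol: C6 carries O9 and an ethyl group whose methylene carbon is C2, O9 is bonded to C3, and C3 holds a methylthio group and a double bond to S8. The varied group stands on no reacting atom: one methylene lies between it and C6. In both reactions the H2-S8 bond forms, while the H2-C2 and C6-O9 bonds break. C2-C6 rises to a double bond, O9-C3 rises to a double bond, and C3-S8 drops to a single bond. The atoms C2, H2, S8, C3, O9 and C6 form a ring of six atoms at the transition state. Each reaction gives a cis alkene with its double bond between C2 and C6, bearing the varied group on its chain, and the same methyl ester of dithiocarbonic acid, with C3 double-bonded to O9 and the former H2 on S8.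

The energies at both levels rest on the geometries optimised at B3LYP-D3(BJ)/def2-SVP; at 1.0 kcal/mol or less a gap counts as too close to call; all barriers here are electronic energies in the gas phase; a barrier means, for both members, the height above the reactant at its lowest located minimum. The (methoxycarbonyl)methyl member's barrier stands at 36.3 kcal/mol and the 1,3-dioxolan-2-yl member's at 37.9 kcal/mol at B3LYP-D3(BJ)/def2-SVP; between the two lies a gap of 1.6 kcal/mol, the (methoxycarbonyl)methyl member being the lower. At B3LYP-D3(BJ)/def2-TZVP one finds a barrier of 33.7 kcal/mol for the (methoxycarbonyl)methyl member and of 35.4 kcal/mol for the 1,3-dioxolan-2-yl member; the gap is 1.7 kcal/mol, and the lower barrier is the (methoxycarbonyl)methyl member's. The barriers move by -2.6 kcal/mol for the (methoxycarbonyl)methyl member and by -2.5 kcal/mol for the 1,3-dioxolan-2-yl member between B3LYP-D3(BJ)/def2-SVP and B3LYP-D3(BJ)/def2-TZVP: the gap (the 1,3-dioxolan-2-yl member's barrier less the (methoxycarbonyl)methyl member's) goes from +1.6 kcal/mol to +1.7 kcal/mol and so moves by 0.1 kcal/mol. Over 117 counted pairs, made of 137 reactions of this class, the sizes of the moves have these medians: 1.8 kcal/mol for a barrier, 0.6 kcal/mol for a gap; for eight of ten gaps the move is 1.1 kcal/mol or less; the order that is called at B3LYP-D3(BJ)/def2-SVP, in 85 pairs, stands at B3LYP-D3(BJ)/def2-TZVP in 68, is turned round in none and is too close to call in 17; the count takes in this pair too. With a further pair of the class in view, the gap at B3LYP-D3(BJ)/def2-SVP stands for the gap at B3LYP-D3(BJ)/def2-TZVP, give or take 1.1 kcal/mol in eight cases of ten; a single barrier is another matter: its median move, 1.8 kcal/mol, is at least twice the gap's, 0.6 kcal/mol; the 1.1 kcal/mol comes from the spread of the gaps' moves and says nothing of the error of either level. Here the gap moves by 0.1 kcal/mol, which is within the allowance of 1.1 kcal/mol; the pair's order holds: the (methoxycarbonyl)methyl member has the lower barrier at B3LYP-D3(BJ)/def2-SVP and at B3LYP-D3(BJ)/def2-TZVP.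

How often such an estimate holds was counted on some computed cases of the class; for further cases it may hold less often.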